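`CC/[C:3](=[N:1]\C)[C:5](C)=[N+:6]=[N-:4]`

What does this step do to its atoms, and where does its barrier stand among the barriers of its class? As drawn, an ethyl group sits on C3, a methyl group on C5 and a methyl group on N1: `CC/[C:3](=[N:1]\C)[C:5](C)=[N+:6]=[N-:4]>>CC[c:3]1[n:1](C)[n:4][n:6][c:5]1C`. The step drawn here, read from left to right, is a ring closure of an alpha-diazoimine to a 1,2,3-triazole.

The reactant is an open chain, and its reacting atoms run N1, C3, C5, N6, N4 along it. N1 is the imine nitrogen and C3 the imine carbon, joined by a double bond. C3 is joined by a single bond to C5, the diazo carbon. C5 carries a double bond to N6, and N6 a double bond to the terminal N4. N6 bears the formal positive charge, N4 the formal negative charge. Neither C3 nor C5 bears a hydrogen: each has its alkyl group and its two chain neighbours. N4 has no substituent at all, and the chain ends there. At the other end, N1 has only its methyl group and C3.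

The two ends of the chain are N1 and N4, so a ring closes between them. The N1-N4 bond forms, and it is the one new bond of the step; no bond breaks, and no atom enters or leaves. N1-C3 and C5-N6 drop to single bonds, and C3-C5 rises to a double bond. N6 and N4 stay bonded to each other.

The product is a five-membered ring of two carbons and three nitrogens. N1 now has three neighbours, its methyl group, C3 and N4, and the product is drawn neutral.

Both barriers are electronic energies in the gas phase, counted from the reactant at its lowest located minimum, on geometries from B3LYP-D3(BJ)/def2-SVP. Between M06-2X/def2-TZVP and ωB97M-V/def2-TZVP this step's barrier moves by -2.5 kcal/mol: from 10.8 kcal/mol to 8.3 kcal/mol. Its class, 65 steps computed alike, has a median of -2.4 kcal/mol for that change, with eight of ten from -3.0 kcal/mol to -1.9 kcal/mol: this step lies inside that span. What to allow for on a next step of this class computed alike: 0.6 kcal/mol around the barrier at M06-2X/def2-TZVP with the class's median added, as in eight of ten or more of these steps. For this step too the sum came within the allowance: 8.4 kcal/mol, 0.1 kcal/mol from its barrier at ωB97M-V/def2-TZVP; without the median added the miss is 2.5 kcal/mol; this step is itself among the 65 steps counted.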